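`CC/[C:4](C)=[S+:8]/[O-:1].c1coc([C:2]#[CH:9])n1`

C4-C2 and O1-C9 are the two bonds that have to form, and no bond breaks: C4-S8 drops to a single bond and C2-C9 drops to a double bond. S8-O1 stays in place and becomes part of the new ring, which holds C4, S8, O1, C9 and C2. The molecule `CC/[C:4](C)=[S+:8]/[O-:1]` is the same in both reactions, with C4 bound to S8 and S8 bound to O1; only the alkyne changes. `[CH:9]#[C:2]c1ncco1` carries the oxazol-2-yl group on C2, and `[CH:9]#[C:2]C(F)(F)F` carries the trifluoromethyl group on C2. C9, at the other end of the triple bond, bears hydrogen in both. The position that varies is therefore an atom that gains a bond: the group sits directly on C2, one end of the new C4-C2 bond, while O1-C9 forms at the neighbouring carbon.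

What does exchanging one group for the other do to the barrier? Does the exchange show at C4-C2, at O1-C9, or in the charge on C2 itself? For the energies that bear on these questions, the level is ωB97M-V/def2-TZVP//B3LYP-D3(BJ)/def2-SVP in the gas phase and the energies are given in electronic energy, unless something else is named; a barrier is counted from the separated molecules. Going from the trifluoromethyl member to the oxazol-2-yl member raises the barrier in electronic energy above the separated molecules at ωB97M-V/def2-TZVP//B3LYP-D3(BJ)/def2-SVP in the gas phase by 1.3 kcal/mol, from 18.6 kcal/mol to 19.9 kcal/mol.

The transition states come next, member by member. For these structures, by bond order is meant the Wiberg bond order in the IAO basis, by charge the IAO charge, at B3LYP-D3(BJ)/def2-SVP. In each member the reacting atoms form a ring of five atoms at the transition state. As for the position on the path, the transition state is early in both members. The group sits on C2, and the next bond to ask about is C4-C2; beyond it lies O1-C9, at the carbon that bears hydrogen. How far has each of these two bonds come in each member, and what charge sits on C4, O1 and C9? The two members are about the same in the share of its change in bond order that C4-C2 has made, the share of its change in bond order that O1-C9 has made, the charge on C4, the charge on O1 and the charge on C9, all at the transition state.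

One reacting atom remains, C2, the carbon that bears the exchanged group. The charge on C2 at the transition state of the trifluoromethyl member, -0.20 e, is more negative than that at the transition state of the oxazol-2-yl member, -0.16 e.

Where does the step end? The product `CC[C@]1(C)SOC=C1c1ncco1` comes with a reaction energy for the oxazol-2-yl member of -55.6 kcal/mol in electronic energy between the separate, relaxed molecules of the two sides at ωB97M-V/def2-TZVP//B3LYP-D3(BJ)/def2-SVP in the gas phase. For the product `CC[C@]1(C)SOC=C1C(F)(F)F`, the calculation gives a reaction energy for the trifluoromethyl member of -56.6 kcal/mol in electronic energy between the separate, relaxed molecules of the two sides at ωB97M-V/def2-TZVP//B3LYP-D3(BJ)/def2-SVP in the gas phase.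

The comparison of the two barriers can be repeated with the method behind the optimised structures, where the barrier in electronic energy above the separated molecules at B3LYP-D3(BJ)/def2-SVP in the gas phase for the trifluoromethyl member, 7.5 kcal/mol, is lower than that for the oxazol-2-yl member, 8.8 kcal/mol.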